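Bonds to make and break, by their atom labels, in `C#[C:7]/[C:6](=[CH:4]/C)[NH2:2]>>C#[C:7][CH:4](C)[C-:6]=[NH2+:2]`: C4-C7 forms, C6-C7 breaks. In this step a carbon-carbon bond forms, a carbon-carbon bond breaks, a carbon-nitrogen single bond becomes a double bond and a carbon-carbon double bond becomes a single bond; the steps of its class, steps that start from one molecule, taken from a public data set and computed anew, all share this pattern of bonds between the same elements. In the steps of one class the same bonds change and the same ones share an atom; the members have at most 10 non-hydrogen atoms. Four labelled atoms take part: C4, C6, C7 and N2. The reactant is an open chain of five carbons with an amino group on it. C6 is the branching carbon: it has no hydrogen and carries N2 of the amino group, which bears two hydrogens. C6 also carries C7, the inner carbon of an ethynyl group, whose far end is a terminal carbon with one hydrogen. The double bond of the chain joins C6 to C4, and C4 carries one hydrogen and a methyl group. Reactant and product hold the same atoms, one molecule on each side. The ethynyl group, attached through C7 on both sides, changes its carbon from C6 to C4. C6-N2 rises to a double bond, and C6-C4 drops to a single bond. At the saddle point C4, C6 and C7 form a ring of three atoms, and N2 lies outside it. In the product C4 is a saturated carbon with four neighbours: its hydrogen, its methyl group, C7 and C6. C6 has two neighbours, C4 and N2, and bears a formal negative charge. N2 bears a formal positive charge. Both barriers count from the minimum at the reactant end of the path, at B3LYP-D3(BJ)/def2-SVP, with geometries and harmonic frequencies of that level, as an ideal gas at 298.15 K and 1 atm; in this class one molecule passes through the saddle point. Three terms lead from the electronic barrier to the free energy of activation: zero-point energy, thermal enthalpy, and minus the temperature times the entropy, each as a change. In free energy the barrier of this step reads 63.5 kcal/mol, in electronic energy 65.1 kcal/mol: they differ by the correction, -1.6 kcal/mol. -1.6 kcal/mol is the median correction over 110 of the class's steps, and -2.5 kcal/mol to -0.8 kcal/mol holds four in five of them; the step told here lies inside that range. For a further step of the class: its electronic barrier less 1.6 kcal/mol, margin 0.9 kcal/mol: enough in at least four of five counted steps. For this step the median correction gives 63.5 kcal/mol, the computed barrier 63.5 kcal/mol: a gap of 0.0 kcal/mol, inside the margin.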